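How high is the barrier of this step, and how far does that number depend on the level of theory?

Let us start with the bonds that have to be made and broken, and read them off the drawn reaction, `C[C:5](=[CH2:1])[CH-:3][N+:7]#[C:9]c1ccccc1Cl>>C[C:5]1=[CH:3][N:7]=[C:9](c2ccccc2Cl)[CH2:1]1`. C9-C1 is the new bond, and it closes a five-membered ring made of C1, C5, C3, N7 and C9. No bond breaks outright. C1-C5 drops to a single bond, and C3-C5 rises to a double bond. C9-N7 is drawn triple on the left and double on the right. The formal negative charge on C3 and the formal positive charge on N7 are both gone in the drawn product.

As drawn, from left to right, this step is a 1,5-electrocyclisation of a C-vinyl nitrile ylide.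

The saddle point and the minima on both sides were optimised at B3LYP-D3(BJ)/def2-SVP, and every other level here is a single point on those structures. Two questions are open. How high is the saddle point above the reactant, and what energy separates reactant and product? A third question comes with them: what does each other level give for these two quantities?

Energies are given in electronic energy at B3LYP-D3(BJ)/def2-SVP in the gas phase and a barrier is counted from the reactant at its lowest located minimum, unless something else is named. The optimisation level gives the step a barrier of 13.2 kcal/mol at B3LYP-D3(BJ)/def2-SVP in the gas phase, in electronic energy, above the reactant at its lowest located minimum. Between its two ends lies a -42.1 kcal/mol reaction energy at B3LYP-D3(BJ)/def2-SVP in the gas phase, in electronic energy, between the reactant and the product, each at its lowest located minimum.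

Now take a change of basis set, with the functional kept. The single points give a barrier of 12.6 kcal/mol at B3LYP-D3(BJ)/def2-TZVP//B3LYP-D3(BJ)/def2-SVP in the gas phase, in electronic energy, above the reactant at its lowest located minimum. For the two ends of the step they give a -40.0 kcal/mol reaction energy at B3LYP-D3(BJ)/def2-TZVP//B3LYP-D3(BJ)/def2-SVP in the gas phase, in electronic energy, between the reactant and the product, each at its lowest located minimum. Set against B3LYP-D3(BJ)/def2-SVP, B3LYP-D3(BJ)/def2-TZVP//B3LYP-D3(BJ)/def2-SVP moves the barrier, counted from the reactant at its lowest located minimum, by 0.6 kcal/mol: the two values count as about the same; both barriers are in electronic energy in the gas phase.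

The remaining level changes functional and basis set at once. Its single points give a barrier of 11.3 kcal/mol at ωB97X-D/6-311+G(d,p)//B3LYP-D3(BJ)/def2-SVP in the gas phase, in electronic energy, above the reactant at its lowest located minimum. For the two ends, the same level gives a -49.1 kcal/mol reaction energy at ωB97X-D/6-311+G(d,p)//B3LYP-D3(BJ)/def2-SVP in the gas phase, in electronic energy, between the reactant and the product, each at its lowest located minimum. Set against B3LYP-D3(BJ)/def2-SVP, ωB97X-D/6-311+G(d,p)//B3LYP-D3(BJ)/def2-SVP lowers the barrier, counted from the reactant at its lowest located minimum, by 1.9 kcal/mol; both barriers are in electronic energy in the gas phase.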